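The question is how high the barrier of `C[C:2]([C-:4](C#N)[N+:3](c1cccc(C(F)(F)F)c1)=[CH2:5])=[O:7]>>C[C:2]1=[C:4](C#N)[N:3](c2cccc(C(F)(F)F)c2)[CH2:5][O:7]1` stands and how far that number differs from level to level.

In the reactant, C5 is a methylene end joined by a double bond to N3, which carries a positive formal charge and the aryl ring with its trifluoromethyl group. Next to N3 stands C4, with a negative formal charge and the cyano group. C4 is also bonded to C2, which bears a methyl group and a double bond to O7. Linking O7 to C5 closes a ring of five atoms: O7, C2, C4, N3 and C5. In the product, C5-O7 is the new bond, C2-O7 drops to a single bond, N3-C5 drops to a single bond, and C4-C2 rises to a double bond. The product has no formal charges. The step drawn here, read from left to right, is a ring closure of an acyl azomethine ylide to a 4-oxazoline.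

The saddle point and the minima on both sides were optimised at B3LYP-D3(BJ)/def2-SVP, and every other level here is a single point on those structures. Two things are open. How high is the saddle point above the reactant, and where does the product lie relative to the reactant? What shift does each single point bring against the level of the geometry?

Unless the sentence names something else, read every energy as electronic energy at B3LYP-D3(BJ)/def2-SVP in the gas phase and every barrier as measured from the reactant at its lowest located minimum. The ring closure comes out with a 5.6 kcal/mol barrier in electronic energy above the reactant at its lowest located minimum at B3LYP-D3(BJ)/def2-SVP in the gas phase. The whole step comes to a -10.0 kcal/mol reaction energy in electronic energy between the reactant and the product, each at its lowest located minimum at B3LYP-D3(BJ)/def2-SVP in the gas phase.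

The first single point on these structures yields a 6.3 kcal/mol barrier in electronic energy above the reactant at its lowest located minimum at M06-2X/6-31G(d)//B3LYP-D3(BJ)/def2-SVP in the gas phase. For the whole step it yields a -14.7 kcal/mol reaction energy in electronic energy between the reactant and the product, each at its lowest located minimum at M06-2X/6-31G(d)//B3LYP-D3(BJ)/def2-SVP in the gas phase. Going from B3LYP-D3(BJ)/def2-SVP to M06-2X/6-31G(d)//B3LYP-D3(BJ)/def2-SVP, in electronic energy in the gas phase, moves the barrier, counted from the reactant at its lowest located minimum, by 0.7 kcal/mol: the two values count as about the same.

The next two single points carry one functional with two basis sets. The first of them assigns the ring closure a 4.4 kcal/mol barrier in electronic energy above the reactant at its lowest located minimum at PBE0-D3(BJ)/def2-SVP//B3LYP-D3(BJ)/def2-SVP in the gas phase. The complete step amounts to a -14.7 kcal/mol reaction energy in electronic energy between the reactant and the product, each at its lowest located minimum at PBE0-D3(BJ)/def2-SVP//B3LYP-D3(BJ)/def2-SVP in the gas phase. Going from B3LYP-D3(BJ)/def2-SVP to PBE0-D3(BJ)/def2-SVP//B3LYP-D3(BJ)/def2-SVP, in electronic energy in the gas phase, lowers the barrier, counted from the reactant at its lowest located minimum, by 1.2 kcal/mol. The second of them assigns the ring closure a 4.1 kcal/mol barrier in electronic energy above the reactant at its lowest located minimum at PBE0-D3(BJ)/def2-TZVP//B3LYP-D3(BJ)/def2-SVP in the gas phase. Across the complete step the calculation has a -13.7 kcal/mol reaction energy in electronic energy between the reactant and the product, each at its lowest located minimum at PBE0-D3(BJ)/def2-TZVP//B3LYP-D3(BJ)/def2-SVP in the gas phase. Going from B3LYP-D3(BJ)/def2-SVP to PBE0-D3(BJ)/def2-TZVP//B3LYP-D3(BJ)/def2-SVP, in electronic energy in the gas phase, lowers the barrier, counted from the reactant at its lowest located minimum, by 1.5 kcal/mol.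

The remaining single point brings in a further functional and assigns the ring closure a 5.3 kcal/mol barrier in electronic energy above the reactant at its lowest located minimum at ωB97X-D/def2-TZVP//B3LYP-D3(BJ)/def2-SVP in the gas phase. Its figure for the whole step is a -13.0 kcal/mol reaction energy in electronic energy between the reactant and the product, each at its lowest located minimum at ωB97X-D/def2-TZVP//B3LYP-D3(BJ)/def2-SVP in the gas phase. Going from B3LYP-D3(BJ)/def2-SVP to ωB97X-D/def2-TZVP//B3LYP-D3(BJ)/def2-SVP, in electronic energy in the gas phase, moves the barrier, counted from the reactant at its lowest located minimum, by 0.3 kcal/mol: the two values count as about the same.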